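`C[C:9]#[N+:2][CH2-:1].FC(F)[C:8]1=[CH:7]CCC1`

What happens in this reaction when the difluoromethyl group on C8 is replaced by a trifluoromethyl group?

Let us begin with the drawing, `C[C:9]#[N+:2][CH2-:1].FC(F)[C:8]1=[CH:7]CCC1>>C[C:9]1=[N:2][CH2:1][C@H:7]2CCC[C@@:8]12C(F)F`. The alkene `FC(F)[C:8]1=[CH:7]CCC1` has C8 and C7 as the two ring carbons of its double bond. C8 carries the difluoromethyl group, and C7 carries one hydrogen. In the partner `[CH2-:1][N+:2]#[C:9]C`, C9 carries a methyl group and is bonded to N2, and N2 is bonded to the methylene end, C1. Two bonds form, C1-C7 and C9-C8, while C8-C7 drops to a single bond and N2-C9 drops from a triple to a double bond. The trifluoromethyl member starts from `FC(F)(F)C1=CCCC1` instead. The group that varies therefore sits directly on an atom that receives a new bond.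

What could one foresee from that? The forecaster judged trifluoromethyl to be the stronger acceptor of the two. Such a group should lower the empty orbital of the alkene and stabilise negative charge at C8. Its size should count against it at C8. The forecaster reasoned that C9-C8 would form late and that only part of this cost would appear at the transition state. The forecaster concluded that the electronic gain would outweigh the cost. It expected the trifluoromethyl member to have the lower barrier and guessed a size for the gap.

Now to the calculation, where energies are given in electronic energy at ωB97M-V/def2-TZVP//B3LYP-D3(BJ)/def2-SVP in the gas phase and a barrier is counted from the separated molecules, unless something else is named. Concerning the ranking of the two members, the blind forecast that the trifluoromethyl member would have the lower barrier holds: the barrier in electronic energy above the separated molecules at ωB97M-V/def2-TZVP//B3LYP-D3(BJ)/def2-SVP in the gas phase for the difluoromethyl member, 4.0 kcal/mol, is higher than that for the trifluoromethyl member, 2.5 kcal/mol. The blind forecast of 1.5 kcal/mol for the gap by which the trifluoromethyl member would lie below the other, both barriers taken in electronic energy above the separated molecules at ωB97M-V/def2-TZVP//B3LYP-D3(BJ)/def2-SVP in the gas phase, came out exactly right, which counts as a hit. Read from the difluoromethyl member, the barrier in electronic energy above the separated molecules at ωB97M-V/def2-TZVP//B3LYP-D3(BJ)/def2-SVP in the gas phase of the difluoromethyl member lies 1.5 kcal/mol above that of the trifluoromethyl member.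

Next, look at the two transition states. The natural bond to ask about is C9-C8, the new bond at the carbon carrying the group, and its partner C1-C7 belongs beside it. C9-C8 at the transition state of the difluoromethyl member, 2.46 Å, is shorter than C1-C7, 2.54 Å, and C1-C7 at the transition state of the trifluoromethyl member, 2.53 Å, is longer than C9-C8, 2.47 Å. By these lengths C9-C8 does not lag behind C1-C7, so in that sense the guess that it would form late does not hold.

How far has each bond come? Here bond orders are Wiberg bond orders in the IAO basis, at B3LYP-D3(BJ)/def2-SVP. C1-C7 and C9-C8 are about equally far along at the transition state of the difluoromethyl member, and at the transition state of the trifluoromethyl member, C1-C7 and C9-C8 are about equally far along. The two members are about the same in the C9-C8 distance, the C1-C7 distance, the mean share of their change in bond order that the two forming bonds have made and the synchronicity, all at the transition state. On the position along the path, the transition state is early in both members.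

The step ends in the bicyclic products `CC1=NC[C@H]2CCC[C@@]12C(F)F` and `CC1=NC[C@H]2CCC[C@@]12C(F)(F)F`. The reaction energy in electronic energy between the separate, relaxed molecules of the two sides at ωB97M-V/def2-TZVP//B3LYP-D3(BJ)/def2-SVP in the gas phase for the difluoromethyl member, -79.6 kcal/mol, is higher than that for the trifluoromethyl member, -80.7 kcal/mol.

Turning to the method used for the geometries, the barrier in electronic energy above the separated molecules at B3LYP-D3(BJ)/def2-SVP in the gas phase for the trifluoromethyl member, -1.2 kcal/mol, is lower than that for the difluoromethyl member, 0.1 kcal/mol.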